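`CO[C:8]1=[N:4][C@H:5](C2OCCO2)[CH2:7]1>>CO[C:8](/[N:4]=[CH:5]/C1OCCO1)=[CH2:7]`

`CC[C@H:5]1[CH2:7][C:8](OC)=[N:4]1>>CC/[CH:5]=[N:4]/[C:8](OC)=[CH2:7]`

Read from left to right, both reactions drawn here are of one class: each is a four-electron ring opening of a 1-azetine.

The 1,3-dioxolan-2-yl member and the ethyl member share one ring and one set of bond changes. Each reactant is a four-membered ring of one nitrogen and three carbons, with a carbon-nitrogen double bond inside the ring. Going round it, C8 carries a methoxy group and is double-bonded to N4, N4 is bonded to C5, C5 is bonded to the methylene carbon C7, and C7 closes the ring back to C8. One ring bond breaks: C7-C5. No new bond forms between atoms that were apart in the reactant. C8-N4 drops to a single bond. C7-C8 rises to a double bond, and N4-C5 rises to a double bond. The one group that differs sits on C5, an end of the bond that breaks. In the 1,3-dioxolan-2-yl member this group is a five-membered ring with two oxygens, attached through the carbon between those oxygens. In the ethyl member it is a two-carbon chain. Each product is an open chain: C7 is now a terminal methylene on C8, C8 still carries the methoxy group, and N4 links C8 to C5, which keeps its hydrogen and its group.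

No structure is optimised anew for the other kind of energy: geometries and harmonic frequencies are those of B3LYP-D3(BJ)/def2-SVP; the numbers compared are barriers at B3LYP-D3(BJ)/def2-SVP in the gas phase; which barrier is the lower is said only for gaps over 1.0 kcal/mol; either member's barrier starts from the reactant at its lowest located minimum; 298.15 K and 1 atm, ideal gas, are the conditions of the free energies.

In electronic energy the barrier is 38.1 kcal/mol for the 1,3-dioxolan-2-yl member and 34.5 kcal/mol for the ethyl member, a gap of 3.6 kcal/mol with the ethyl member as the lower.

In free energy, the 1,3-dioxolan-2-yl member has a barrier of 35.6 kcal/mol and the ethyl member one of 31.8 kcal/mol: the ethyl member has the lower barrier, by 3.8 kcal/mol.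

The barriers move by -2.5 kcal/mol for the 1,3-dioxolan-2-yl member and by -2.7 kcal/mol for the ethyl member between electronic energy and free energy; the ethyl member's barrier less the 1,3-dioxolan-2-yl member's makes a gap of -3.6 kcal/mol before the change and of -3.8 kcal/mol after, a move of 0.2 kcal/mol.

Over 399 counted pairs, made of 336 reactions of this class, the same change of the kind of energy moves a barrier by 1.6 kcal/mol in the median and a pair's gap by 0.3 kcal/mol, sizes without sign; eight of ten gaps move by 0.7 kcal/mol or less; the order that is called in electronic energy, in 266 pairs, stands in free energy in 251, is turned round in none and is too close to call in 15; this pair is one of those counted.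

Turning to a further pair of the class, the estimate of the gap in free energy is the gap in electronic energy, to within 0.7 kcal/mol in eight cases of ten; a single barrier is another matter: its median move, 1.6 kcal/mol, is at least twice the gap's, 0.3 kcal/mol; these numbers leave aside how near the harmonic treatment comes to the truth.

This pair's gap moves by 0.2 kcal/mol, within the allowance of 0.7 kcal/mol; the pair's order holds: the ethyl member has the lower barrier in electronic energy and in free energy.

How often such an estimate holds was counted on some computed cases of the class; for further cases it may hold less often.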